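What could the forecaster see, and what was hidden from it? It saw the drawn structures, the list of bonds that change, and the question asked. It saw nothing of the calculation. The reaction is `[CH:6]#[N+:3][O-:8].CCO[C:9]1=[CH:2]C(=O)CCC1>>CCO[C@@:9]12CCCC(=O)[C@@H:2]1[CH:6]=[N:3][O:8]2`, and partner A is `[CH:6]#[N+:3][O-:8]`, which bears N3, C6 and O8, and partner B is `CCO[C:9]1=[CH:2]C(=O)CCC1`, which bears C2 and C9. As drawn, C6-C2 forms and O8-C9 forms, so a new ring of five atoms is fused onto the carbocycle of six. C9 bears the ethoxy group, and C2 stands next to the ketone carbon.

The forecaster reasoned that the ethoxy group pushes electron density into the double bond while the ketone would pull it out. To the forecaster this made C2 the nucleophilic end and C9 the electrophilic end of the alkene. It reasoned that the carbon end of the dipole should be the electrophilic one and that the oxygen end should be the nucleophilic one. The carbon-carbon contact was therefore expected to be the tighter of the two at the saddle point. The forecaster thought the substituents on C9 would keep the carbon-oxygen contact long. On the height of the barrier, the forecaster argued that a small linear dipole should cost little to bend and that polarization of the alkene should help. It expected the trisubstituted alkene and the loss of conjugation to push the other way. With both contacts long, the forecaster pictured a saddle point that would lie near the reactants.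

What has to be known first? The geometry of the saddle point, whose reacting atoms form a ring of five. The optimised structure has a C6-C2 distance of 2.15 Å at the transition state. On this carbon-carbon contact, the forecast of 2.15 Å for C6-C2 is exactly the calculated value and counts as a hit. And the contact to oxygen? The same structure shows an O8-C9 distance of 2.51 Å. The forecast of 2.50 Å for O8-C9 is 0.01 Å shorter than the calculated value and counts as a hit.

Is this a true saddle point, and what moves in it? The frequency analysis yields a single imaginary frequency of 417i cm-1, and C6-C2 makes up 78% of the stretching of the two forming bonds in the imaginary mode.

Lengths alone do not tell how much bonding there is. For that a convention is needed: the bond orders are of Wiberg's kind, in the IAO basis and the charges are IAO charges, at B3LYP-D3(BJ)/def2-SVP. By that measure C6-C2 stands at 31% of its change in bond order at the transition state, while O8-C9 stands at 17% of its change in bond order. Across both, on average the two forming bonds stand at 24% of their change in bond order. Regarding the place of the saddle point on the path, the blind forecast that the transition state would be early holds: this is an early transition state.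

What does reaching this shape cost each molecule? A convention comes before any energy: what follows is electronic energy at PBE0-D3(BJ)/def2-TZVP on geometries from B3LYP-D3(BJ)/def2-SVP in the gas phase wherever nothing else is named, with each barrier counted from the complex of the two partners. Splitting the climb into its parts, the 19.9 kcal/mol of electronic energy to distort partner A, the 9.2 kcal/mol of electronic energy to distort partner B and the electronic interaction energy of -19.4 kcal/mol between them add up to the barrier of 9.7 kcal/mol in electronic energy above the separated molecules at B3LYP-D3(BJ)/def2-SVP in the gas phase. At this level, distorting the dipole costs more than the forecaster's guess of an easy bend suggested.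

How high is the climb from the complex, and how much does the answer depend on the functional? One of the alternatives gives a barrier in electronic energy above the complex of the two partners at ωB97X-D/def2-TZVP//B3LYP-D3(BJ)/def2-SVP in the gas phase that comes to 17.9 kcal/mol. Another gives a barrier in electronic energy above the complex of the two partners at M06-2X/6-311+G(d,p)//B3LYP-D3(BJ)/def2-SVP in the gas phase that comes to 17.1 kcal/mol. The value to be judged is a barrier in electronic energy above the complex of the two partners at PBE0-D3(BJ)/def2-TZVP//B3LYP-D3(BJ)/def2-SVP in the gas phase that comes to 14.4 kcal/mol. Against that number, the blind forecast of 13.5 kcal/mol for the barrier in electronic energy above the complex of the two partners at PBE0-D3(BJ)/def2-TZVP//B3LYP-D3(BJ)/def2-SVP in the gas phase lies 0.9 kcal/mol under the calculated value and counts as a hit.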